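The forecaster saw the structures, the bonds that change, the level and the medium. It saw no number from the calculation. I begin where it began, with the drawing: `C[C@@]1(Cl)C[C@H:7]2[CH:4]=[CH:1][C@@H:8]1[C:5](=O)[O:3]2>>O=[C:5]=[O:3].C[C@@]1(Cl)C[CH:7]=[CH:4][CH:1]=[CH:8]1`. The step drawn here, read from left to right, is a retro-Diels-Alder loss of carbon dioxide from the bicyclic adduct of a 2-pyrone and an alkene.

I read the skeleton. C7 and C8 are the bridgeheads. C7 carries O3 and C8 carries the carbonyl carbon C5. O3 is joined to C5, so the lactone forms the bridge. C4 and C1 hold the double bond between the bridgeheads. The carbon next to C8 bears the chlorine and the methyl group. Two bonds break: C8-C5 and C7-O3. C8-C1 rises to a double bond. C4-C7 rises to a double bond. C1-C4 drops to a single bond. O3-C5 rises to a double bond. The six-membered carbocycle ends up with two double bonds.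

Now the forecast. The forecaster reasoned that a very stable small molecule plus a conjugated diene would give a large driving force. It reasoned from related bridged lactones to a barrier that heating could pay. It expected the growing conjugation to keep that barrier below the all-carbon case. It judged that the chlorine and the methyl group would lower the barrier slightly. The forecaster guessed one figure for the barrier from all this.

Then the bonds. The forecaster argued that the carbon-oxygen bond was the more polar one. It thought the ester oxygen was the better leaving partner. It expected C7-O3 to be the more stretched of the two. It guessed a length for C7-O3 and a length for C8-C5. It judged that neither bond should be very far advanced, and that the transition state would be central.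

Now the energy. What follows is electronic energy at M06-2X/def2-TZVP on geometries from B3LYP-D3(BJ)/def2-SVP in the gas phase, with each barrier counted from the minimum at the reactant end of the path, wherever nothing else is named. For the climb out of this bicyclic skeleton the calculation gives a barrier of 39.3 kcal/mol at M06-2X/def2-TZVP//B3LYP-D3(BJ)/def2-SVP in the gas phase, in electronic energy, above the minimum at the reactant end of the path. The blind forecast of 30.0 kcal/mol for the barrier in electronic energy above the minimum at the reactant end of the path at M06-2X/def2-TZVP//B3LYP-D3(BJ)/def2-SVP in the gas phase lies 9.3 kcal/mol under the calculated value.

Next the geometry. I take the carbon-carbon bond. Its stretch runs from C8-C5 at 1.53 Å at the reactant end of the path to C8-C5 at 1.79 Å at the transition state. The forecast of 2.25 Å for C8-C5 is 0.46 Å longer than the calculated value.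

Now the carbon-oxygen bond. The path takes it from C7-O3 at 1.45 Å at the reactant end of the path to C7-O3 at 2.17 Å at the transition state. The forecast of 2.10 Å for C7-O3 is 0.07 Å shorter than the calculated value and counts as a hit.

I want a second measure. Charges are IAO charges and bond orders are Wiberg bond orders in the IAO basis, at B3LYP-D3(BJ)/def2-SVP. The saddle point carries a single imaginary frequency of 540i cm-1. Of the stretching of the two breaking bonds in the imaginary mode, C8-C5 makes up 61%. In the breaking bonds I read a bond order of 0.59 for C8-C5 at the transition state and a bond order of 0.28 for C7-O3. In the ring there are a bond order of 1.25 for C8-C1, a bond order of 1.42 for C4-C7 and a bond order of 1.46 for C1-C4. Between O3 and the carbonyl carbon stands a bond order of 1.50 for O3-C5. C8-C5 stands at 37% of its change in bond order, and C7-O3 stands at 69% of its change in bond order. On average the two breaking bonds stand at 53% of their change in bond order.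

What is the look of this saddle point? The blind forecast that the transition state would be central holds: this is a central transition state.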